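How do I get from the drawing of this step to its barrier, and what margin do I keep on a further step of the same sort?

Start with what sits at the reacting atoms in `C[N:4]1[C:1](=O)[N:7]1[CH3:5]>>C[N:4]([N:7]=[C:1]=O)[CH3:5]`: N4 and N7 each carry one methyl group, the one on N7 being C5, and C1 carries a doubly bonded oxygen. This step is classed by the bonds that change in it: a carbon-nitrogen bond forms, two carbon-nitrogen bonds break and a carbon-nitrogen single bond becomes a double bond; the other members are steps that start from one molecule, taken from a public data set and computed anew, that share this pattern. For the class it counts which bonds change and which of them share an atom, nothing else in the molecule; no member has more than 10 non-hydrogen atoms.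

The reactant is a diaziridinone, a three-membered ring of C1, N4 and N7 in which the carbonyl carbon C1 is the only ring carbon. The methyl carbon C5 carries three hydrogens. C5-N7 breaks and C5-N4 forms, which places that methyl group on N4. N4-C1 breaks, which opens the ring. N7-C1 rises to a double bond. At the saddle point the reacting atoms C5, N4, C1 and N7 form a ring of four atoms. The product is an open-chain isocyanate: N4 now bears two methyl groups, N7 bears no methyl group, and C1 bears two double bonds, one to N7 and one to oxygen.

Measured from the minimum at the reactant end of the path, the two barriers share one level, B3LYP-D3(BJ)/def2-SVP in the gas phase, which also gave geometries and harmonic frequencies; in this class one molecule passes through the saddle point. Vibrations keep half a quantum each even at absolute zero: the zero-point energy; its change on the way to the saddle point goes into the barrier. For this step the calculation gives 73.7 kcal/mol in electronic energy and 71.7 kcal/mol with zero-point energy: its correction is -2.0 kcal/mol. 156 of this class's steps give a median correction of -2.5 kcal/mol; their middle four fifths span -3.6 kcal/mol to -1.6 kcal/mol; the step told here lies inside that range. To estimate a further step of this class, take 2.5 kcal/mol off its electronic barrier and expect to be within 1.1 kcal/mol, as for at least four in five counted steps. On this step the rule predicts 71.2 kcal/mol, the calculation finds 71.7 kcal/mol, 0.5 kcal/mol away, inside the margin.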